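I start with the bonds that are made and broken in `COC(=O)OC(C)(C)[C:2]#[CH:9].C[S:1][OH:3]>>COC(=O)OC(C)(C)/[CH:2]=[CH:9]/[S@:1](C)=[O:3]`. C2-H3 forms. C9-S1 forms. O3-H3 breaks. C2-C9 is drawn triple on the left and double on the right. S1-O3 is drawn single on the left and double on the right. That is my list.

Now I pin down who goes where. C9 is the terminal alkyne carbon and carries its own hydrogen. C2 carries the carbon with the two methyl groups and the carbonate oxygen. On the other molecule, S1 holds a methyl group and O3, and O3 holds H3. H3 leaves O3 and ends on C2. S1 ends on C9, and it keeps its methyl group and O3. The atoms in play are S1, O3, H3, C2 and C9.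

The step drawn here, read from left to right, is a syn addition of a sulfenic acid to an alkyne over five centres, giving the vinyl sulfoxide.

I take the saddle point and the minima on both sides as optimised at B3LYP-D3(BJ)/def2-SVP, in the gas phase. Each other level is a single point on those same structures. Two questions are open. How high is the barrier of this one saddle point? How far does that number differ from level to level?

What follows is electronic energy at B3LYP-D3(BJ)/def2-SVP in the gas phase wherever nothing else is named, with each barrier counted from the separated molecules.

I go through the shifts one level at a time. I take the other basis set to begin with. With B3LYP-D3(BJ)/def2-SVP as the reference, B3LYP-D3(BJ)/6-31G(d)//B3LYP-D3(BJ)/def2-SVP moves the barrier, counted from the separated molecules, by no more than 0.9 kcal/mol, which counts as about the same, in electronic energy in the gas phase. Next I change to a second functional on that same basis set. With B3LYP-D3(BJ)/def2-SVP as the reference, M06-2X/6-31G(d)//B3LYP-D3(BJ)/def2-SVP gives a barrier, counted from the separated molecules, that is 6.1 kcal/mol higher, in electronic energy in the gas phase. Then I take a third functional, back on the original basis set. With B3LYP-D3(BJ)/def2-SVP as the reference, ωB97X-D/def2-SVP//B3LYP-D3(BJ)/def2-SVP gives a barrier, counted from the separated molecules, that is 4.8 kcal/mol higher, in electronic energy in the gas phase.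

Now the barriers themselves, in the same order. The calculation begins from a 3.8 kcal/mol barrier in electronic energy above the separated molecules at B3LYP-D3(BJ)/def2-SVP in the gas phase. The other basis set gives a 4.7 kcal/mol barrier in electronic energy above the separated molecules at B3LYP-D3(BJ)/6-31G(d)//B3LYP-D3(BJ)/def2-SVP in the gas phase. Next comes a 9.9 kcal/mol barrier in electronic energy above the separated molecules at M06-2X/6-31G(d)//B3LYP-D3(BJ)/def2-SVP in the gas phase. The last single point has an 8.6 kcal/mol barrier in electronic energy above the separated molecules at ωB97X-D/def2-SVP//B3LYP-D3(BJ)/def2-SVP in the gas phase.

One more question remains: what separates the two ends of the step? I keep the same order of levels. The starting value is a -29.5 kcal/mol reaction energy in electronic energy between the separate, relaxed molecules of the two sides at B3LYP-D3(BJ)/def2-SVP in the gas phase. The other basis set gives a -34.1 kcal/mol reaction energy in electronic energy between the separate, relaxed molecules of the two sides at B3LYP-D3(BJ)/6-31G(d)//B3LYP-D3(BJ)/def2-SVP in the gas phase. Next comes a -29.3 kcal/mol reaction energy in electronic energy between the separate, relaxed molecules of the two sides at M06-2X/6-31G(d)//B3LYP-D3(BJ)/def2-SVP in the gas phase. The last entry is a -28.9 kcal/mol reaction energy in electronic energy between the separate, relaxed molecules of the two sides at ωB97X-D/def2-SVP//B3LYP-D3(BJ)/def2-SVP in the gas phase.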